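I start with the drawn structures. The methyl member is `C[c:4]1[cH:6][n:2][c:5](N)[nH:9]1`, the amino member is `N[c:5]1[n:2][cH:6][c:4](N)[nH:9]1`. Each reactant is a five-membered ring with an amino group on C5. The group that varies sits on C4. I check where C4 stands. C4 is joined to N9 and to C6, and each of these two atoms is an end of a bond that is made or lost. In the step N9-C5 breaks. C5-C6 forms, and a three-membered ring of C5, C6 and N2 closes. N9 stays on C4 and ends as an imine nitrogen outside that small ring, as in `[H]/N=C(\C)C1N=C1N` and `[H]/N=C(\N)C1N=C1N`.

Now the view from the structures alone. The forecaster reasoned that an amino group on C4 would add only some extra stabilisation to a reactant ring already served by its nitrogens and the other amino group. It reasoned that C4 would turn electron-poor as N9 lets go of C5 and starts its double bond to C4. The forecaster pictured the amino lone pair feeding that new double bond, while the methyl group was thought to give only weak help. The forecaster expected the amino member to have the lower barrier. It expected a moderate gap, since the reactant would also profit from the donor and the breaking bond should be only partly gone at the saddle point.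

I need energies now, and barriers are counted from the minimum at the reactant end of the path; unless something else is named they are given in electronic energy, in the gas phase, at ωB97M-V/def2-TZVP//B3LYP-D3(BJ)/def2-SVP. On the ranking, the blind forecast that the amino member would have the lower barrier holds: the barrier in electronic energy above the minimum at the reactant end of the path at ωB97M-V/def2-TZVP//B3LYP-D3(BJ)/def2-SVP in the gas phase for the amino member, 79.6 kcal/mol, is lower than that for the methyl member, 88.5 kcal/mol. As to its size, the blind forecast of 3.0 kcal/mol for the gap by which the amino member would lie below the other, both barriers taken in electronic energy above the minimum at the reactant end of the path at ωB97M-V/def2-TZVP//B3LYP-D3(BJ)/def2-SVP in the gas phase, came out 5.9 kcal/mol too small. Stated directly, the barrier in electronic energy above the minimum at the reactant end of the path at ωB97M-V/def2-TZVP//B3LYP-D3(BJ)/def2-SVP in the gas phase of the amino member lies 8.9 kcal/mol below that of the methyl member.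

Next I ask where each step ends. Here the reaction energy in electronic energy between the minima at the two ends of the path at ωB97M-V/def2-TZVP//B3LYP-D3(BJ)/def2-SVP in the gas phase for the methyl member, 48.0 kcal/mol, is higher than that for the amino member, 37.2 kcal/mol.

Then the saddle points. For what follows, the bond orders are of Wiberg's kind, in the IAO basis and the charges are IAO charges, at B3LYP-D3(BJ)/def2-SVP. In the computed structures the transition state is late in both members. I take the bond at N9, the neighbour of the varied carbon. For this bond, N9-C5 at the transition state of the amino member, 2.18 Å, is shorter than that bond at the transition state of the methyl member, 2.25 Å. The ring-closing bond comes next, and the two members are about the same in the C5-C6 distance and the charge on C5, all at the transition state. I check the sequence in each member. In one, N9-C5 is further along than C5-C6 at the transition state of the methyl member. In the other, at the transition state of the amino member, N9-C5 is further along than C5-C6.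

Charges on the atoms next to C4. At the nitrogen, the charge on N9 at the transition state of the amino member, -0.58 e, is more negative than that at the transition state of the methyl member, -0.54 e. At the carbon, the charge on C6 at the transition state of the methyl member, -0.18 e, is more positive than that at the transition state of the amino member, -0.21 e.

Which distance at the transition state goes with the barrier in this pair?

In this pair the lower barrier in electronic energy above the minimum at the reactant end of the path at ωB97M-V/def2-TZVP//B3LYP-D3(BJ)/def2-SVP in the gas phase goes with the shorter N9-C5 distance at the transition state.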